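In the reactant `C/[CH:1]=[CH:8]/[CH-:5][N+:2](c1ccc([N+](=O)[O-])cc1)=[CH2:9]`, C1 carries a methyl group and is double-bonded to C8, and C8 is joined to C5. C5 bears the formal negative charge and is bonded to N2. N2 bears the formal positive charge and a para-nitrophenyl ring, and it is double-bonded to C9, a methylene end. The step as a whole is drawn as `C/[CH:1]=[CH:8]/[CH-:5][N+:2](c1ccc([N+](=O)[O-])cc1)=[CH2:9]>>C[C@@H:1]1[CH2:9][N:2](c2ccc([N+](=O)[O-])cc2)[CH:5]=[CH:8]1`. The step drawn here, read from left to right, is a 1,5-electrocyclisation of a C-vinyl azomethine ylide.

What has to change between the two sides? C9-C1 is the bond that forms. The drawn product holds a ring of five atoms, C1, C9, N2, C5 and C8, with the methyl group on C1 and the para-nitrophenyl ring on N2. N2-C9 drops to a single bond, C8-C1 drops to a single bond, and C5-C8 rises to a double bond.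

How high is the barrier at the level where the structures were found? The saddle point and the minima on both sides were optimised at B3LYP-D3(BJ)/def2-SVP in the gas phase, and each other level here is a single point on those geometries. The setting, unless another is named: electronic energy, B3LYP-D3(BJ)/def2-SVP, the gas phase, with a barrier measured from the reactant at its lowest located minimum. Here the calculation gives a barrier that comes to 7.6 kcal/mol above the reactant at its lowest located minimum, in electronic energy at B3LYP-D3(BJ)/def2-SVP in the gas phase. What separates the two ends of the step? The closed ring comes with a -46.8 kcal/mol reaction energy between the reactant and the product, each at its lowest located minimum, in electronic energy at B3LYP-D3(BJ)/def2-SVP in the gas phase.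

What number belongs to another basis set? The next level to ask is B3LYP-D3(BJ)/6-31G(d), whose name differs from the reference in the basis set alone. On these structures it yields a barrier that comes to 6.5 kcal/mol above the reactant at its lowest located minimum, in electronic energy at B3LYP-D3(BJ)/6-31G(d)//B3LYP-D3(BJ)/def2-SVP in the gas phase. For the two ends, the single points give a -48.3 kcal/mol reaction energy between the reactant and the product, each at its lowest located minimum, in electronic energy at B3LYP-D3(BJ)/6-31G(d)//B3LYP-D3(BJ)/def2-SVP in the gas phase. How large is the shift? With B3LYP-D3(BJ)/def2-SVP as the reference, B3LYP-D3(BJ)/6-31G(d)//B3LYP-D3(BJ)/def2-SVP gives a barrier, counted from the reactant at its lowest located minimum, that is 1.1 kcal/mol lower, in electronic energy in the gas phase.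

What does the remaining level, B3LYP/6-31G(d), say of this saddle point? Its single point comes out as a barrier that comes to 7.2 kcal/mol above the reactant at its lowest located minimum, in electronic energy at B3LYP/6-31G(d)//B3LYP-D3(BJ)/def2-SVP in the gas phase. The ring closure then stands at a -47.4 kcal/mol reaction energy between the reactant and the product, each at its lowest located minimum, in electronic energy at B3LYP/6-31G(d)//B3LYP-D3(BJ)/def2-SVP in the gas phase. And the shift here? With B3LYP-D3(BJ)/def2-SVP as the reference, B3LYP/6-31G(d)//B3LYP-D3(BJ)/def2-SVP moves the barrier, counted from the reactant at its lowest located minimum, by no more than 0.4 kcal/mol, in electronic energy in the gas phase: the two values count as about the same.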